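The tert-butyl member: `C[C:7](=[O:9])[CH:5]=[C:10]=[O:2].CC(C)(C)C[CH:8]=[O:3]>>CC(C)(C)C[C@H:8]1[O:9][C:7](C)=[CH:5][C:10](=[O:2])[O:3]1`

The fluoro member: `C[C:7](=[O:9])[CH:5]=[C:10]=[O:2].FC[CH:8]=[O:3]>>C[C:7]1=[CH:5][C:10](=[O:2])[O:3][C@@H:8](CF)[O:9]1`

Taken from left to right as drawn, the one reaction is a [4+2] cycloaddition of an alpha-oxoketene with a carbonyl compound to a 1,3-dioxin-4-one and so is the other.

Both members use the same ketene partner. Its chain runs from the acetyl carbon C7, with its carbonyl oxygen O9, through C5 to the ketene carbon C10, which carries O2. On the left-hand side of each reaction this ketene stands beside an aldehyde, whose carbonyl is C8 double-bonded to O3. On the right-hand side stands one molecule, with a six-membered ring made up of C8, O9, C7, C5, C10 and O3. The right-hand side has two bonds that the left-hand side lacks, O9-C8 and C10-O3, the same two in both reactions. No bond is gone outright, but double bonds are. Each of C8-O3, O9-C7 and C5-C10 drops to a single bond, and C7-C5 rises to a double bond. The one change from member to member is on the aldehyde, where a methylene carbon sits next to C8. In the tert-butyl member that methylene carries the tert-butyl group; in the fluoro member it carries a fluorine atom. The group stands there on both sides, one carbon away from C8, on no atom whose bonds change.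

Either member's reaction energy is a difference between the separate, relaxed molecules of the two sides: right-hand side less left-hand side; the same structures, those optimised at B3LYP-D3(BJ)/def2-SVP, are used at both levels; neither the kind of energy nor the medium changes: each number is an electronic reaction energy in the gas phase; reaction energies are ranked with their signs, the more negative being the lower, and not ranked at 1.0 kcal/mol or less apart. At B3LYP/def2-SVP the tert-butyl member shows a reaction energy of -29.6 kcal/mol, the fluoro member one of -30.7 kcal/mol: a difference of 1.1 kcal/mol, and the fluoro member lies lower. At B3LYP-D3(BJ)/def2-SVP, -35.0 kcal/mol is computed as the reaction energy of the tert-butyl member, -35.4 kcal/mol as that of the fluoro member; the two differ by 0.4 kcal/mol: too close to call. The fluoro member's reaction energy less the tert-butyl member's equals the energy of an exchange on paper, in which the fluoro member's reaction runs forwards and the tert-butyl member's backwards. Putting B3LYP-D3(BJ)/def2-SVP in place of B3LYP/def2-SVP shifts the tert-butyl member's reaction energy by -5.4 kcal/mol and the fluoro member's by -4.7 kcal/mol; the difference reads -1.1 kcal/mol at B3LYP/def2-SVP and -0.4 kcal/mol at B3LYP-D3(BJ)/def2-SVP and so changes by 0.7 kcal/mol. The count for this class covers 824 pairs built from 468 reactions: the median sizes are 5.6 kcal/mol for the shift of a reaction energy and 0.5 kcal/mol for the change of a difference; in eight pairs out of ten the change stays at 1.1 kcal/mol or less; for the 568 pairs that can be ranked at B3LYP/def2-SVP, the ranking at B3LYP-D3(BJ)/def2-SVP is the same in 499, reversed in 1 and too close to call in 68; that count includes this pair. If the pair is a new one of this class, the difference at B3LYP-D3(BJ)/def2-SVP can be put equal to the one at B3LYP/def2-SVP, a rule that is off by 1.1 kcal/mol or less eight times out of ten; in 499 of the 568 ranked pairs the lower member stays the same; single reaction energies are shifted at least twice as much, 5.6 kcal/mol against 0.5 kcal/mol in the median; what is measured is the change of level, not the error of either level. This pair: a change of 0.7 kcal/mol in the difference, within the 1.1 kcal/mol that covers eight pairs in ten; the ranking that can be given at B3LYP/def2-SVP, with the fluoro member lower, is too close to call at B3LYP-D3(BJ)/def2-SVP.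

How often such an estimate holds was counted on some computed cases of the class; for further cases it may hold less often.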